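`C[C:9]1(C)[C:3](F)=[CH:2][CH2:7][S:6]1(=O)=O`

What at the transition state goes with the barrier when the group on C3 is all that differs between `C[C:9]1(C)[C:3](F)=[CH:2][CH2:7][S:6]1(=O)=O` and `C[C:9]1(C)[C:3](C(F)F)=[CH:2][CH2:7][S:6]1(=O)=O`?

Reading the drawings for later me. Both are rings of five atoms. S6 carries two oxygens and is bonded to C9 and C7, C9 carries two methyl groups, and C3 is double-bonded to C2. The fluoro member has a fluorine directly on C3. The difluoromethyl member has a carbon there, carrying two fluorines and a hydrogen.

The fluoro member as drawn: `C[C:9]1(C)[C:3](F)=[CH:2][CH2:7][S:6]1(=O)=O>>C[C:9](C)=[C:3](F)[CH:2]=[CH2:7].O=[S:6]=O`. The difluoromethyl member as drawn: `C[C:9]1(C)[C:3](C(F)F)=[CH:2][CH2:7][S:6]1(=O)=O>>C[C:9](C)=[C:3](C(F)F)[CH:2]=[CH2:7].O=[S:6]=O`.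

Two bonds break, C9-S6 and C7-S6, and sulfur dioxide leaves an open chain behind. In that chain C9-C3 rises to a double bond, C2-C7 rises to a double bond, and C3-C2 drops to a single bond.

Now where the change sits. C3 is on neither breaking bond. It is bonded to C9, one end of C9-S6, and C2 stands between C3 and C7.

Open questions for the pair. How high is each barrier? Where on the path is each transition state? How far have the two breaking bonds come, and how evenly? What charge sits on C9, the ring atom next to the group?

Energies come first: here the level is ωB97M-V/def2-TZVP//B3LYP-D3(BJ)/def2-SVP in the gas phase, energies are told in electronic energy and a barrier is measured from the reactant at its lowest located minimum, save where something else is named. The calculation finds that from the difluoromethyl member to the fluoro member the barrier in electronic energy above the reactant at its lowest located minimum at ωB97M-V/def2-TZVP//B3LYP-D3(BJ)/def2-SVP in the gas phase goes down by 1.8 kcal/mol, from 37.0 kcal/mol to 35.2 kcal/mol. A second comparison of barriers belongs beside it: the barrier in electronic energy above the reactant at its lowest located minimum at B3LYP-D3(BJ)/def2-SVP in the gas phase for the difluoromethyl member, 23.2 kcal/mol, is higher than that for the fluoro member, 21.0 kcal/mol.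

On to the two transition states, with one note on terms: by bond order is meant the Wiberg bond order in the IAO basis, by charge the IAO charge, at B3LYP-D3(BJ)/def2-SVP. Where does each saddle point stand on the path? The transition state is central in both members. Next, the two breaking bonds and the atoms at their ends. The two members are about the same in the mean share of their change in bond order that the two breaking bonds have made, the charge on C7 and the charge on S6, all at the transition state. How evenly do the bonds change in each member? In the optimised structures, the synchronicity at the transition state of the fluoro member, 0.89, is smaller than that at the transition state of the difluoromethyl member, 0.96.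

At the end of the step, with sulfur dioxide gone and both molecules relaxed, the calculation has it that the reaction energy in electronic energy between the separate, relaxed molecules of the two sides at ωB97M-V/def2-TZVP//B3LYP-D3(BJ)/def2-SVP in the gas phase for the difluoromethyl member, 21.5 kcal/mol, is higher than that for the fluoro member, 15.4 kcal/mol.

Back at the transition state, C9 is the atom bonded to C3. What charge does it carry in each member? In the calculation, the charge on C9 at the transition state of the fluoro member, -0.06 e, is more negative than that at the transition state of the difluoromethyl member, 0.01 e.

Does the barrier go along with the charge on C9 in this pair?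

In this pair the lower barrier in electronic energy above the reactant at its lowest located minimum at ωB97M-V/def2-TZVP//B3LYP-D3(BJ)/def2-SVP in the gas phase goes with the more negative charge on C9 at the transition state.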